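Question: which of the two folds of the cyclic transition state, boat or chair, has which barrier when `C/[CH:13]=[CH:7]/[CH2:4][O:10][c:12]1cc[c:5](C#N)[cH:1][cH:8]1` rearranges, and what distinguishes the two saddle points?

Start from the structure as drawn. O10 links the ring carbon C12 to the methylene carbon C4. C4 is joined to C7, and C7 is doubly bonded to C13, which bears a methyl group. In the ring, C8 sits next to C12 and carries a hydrogen. The cyano group stands on C5, opposite C12. On both paths the same two events take place: C8-C13 forms and O10-C4 breaks. In the drawn products C12-O10 rises to a double bond, C4-C7 rises to a double bond, and C7-C13 drops to a single bond. Six atoms, C13, C7, C4, O10, C12 and C8, make up the ring at the transition state. The paths go by the names boat and chair. The boat path gives `C=C[C@H](C)[C@@H]1C=C(C#N)C=CC1=O` and the chair path gives `C=C[C@@H](C)[C@@H]1C=C(C#N)C=CC1=O`, which differ in the relative configuration of the two new stereocentres.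

From the structures alone, the forecaster reasoned that a chair array would keep the two partial bonds staggered and the methyl group on C13 away from the ring. It reasoned that a boat array would eclipse the ends of the allyl unit over the bond from O10 to C12 and would bring the methyl group toward the ring. The forecaster thought that the planar aryl part should soften this penalty compared with a flexible chain. The cyano group was expected to act on both paths alike, since the forecaster judged it remote from C8 and from the methyl group. The forecaster expected that the chair path would have the lower barrier, by a clear margin.

As convention, energies are given in electronic energy at ωB97M-V/def2-TZVP//B3LYP-D3(BJ)/def2-SVP in the gas phase, unless something else is named, and a barrier is counted from the reactant at its lowest located minimum. On the ordering, the blind forecast that the chair path would have the lower barrier holds: the barrier in electronic energy above the reactant at its lowest located minimum at ωB97M-V/def2-TZVP//B3LYP-D3(BJ)/def2-SVP in the gas phase on the chair path, 40.8 kcal/mol, is lower than that on the boat path, 43.5 kcal/mol. As to the size of the difference, the blind forecast of 3.0 kcal/mol for the gap by which the chair path would lie below the other, both barriers taken in electronic energy above the reactant at its lowest located minimum at ωB97M-V/def2-TZVP//B3LYP-D3(BJ)/def2-SVP in the gas phase, came out 0.3 kcal/mol too large, which counts as a hit.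

The verdict of the calculation is that the chair path is favoured over the boat path, of the paths computed; the barrier in electronic energy above the reactant at its lowest located minimum at ωB97M-V/def2-TZVP//B3LYP-D3(BJ)/def2-SVP in the gas phase of the chair path lies 2.7 kcal/mol below that of the boat path. On the product side, the reaction energy in electronic energy between the separate, relaxed molecules of the two sides at ωB97M-V/def2-TZVP//B3LYP-D3(BJ)/def2-SVP in the gas phase on the boat path, 13.7 kcal/mol, and that on the chair path, 13.1 kcal/mol, are about the same.

Now to the saddle points themselves. For what comes next, bond orders are Wiberg bond orders in the IAO basis and charges are IAO charges, at B3LYP-D3(BJ)/def2-SVP. The optimised boat structure shows lengths of 2.28 Å for C8-C13 and 2.39 Å for O10-C4 at the boat transition state, and O10-C4 is further along than C8-C13 at the boat transition state. Along its path, the boat transition state is late. The chair structure has lengths of 2.23 Å for C8-C13 and 2.26 Å for O10-C4 at the chair transition state, and at the chair transition state, O10-C4 is further along than C8-C13. In position, the chair transition state is central. In the charges, the two paths are about the same in the charge on C8, the charge on O10, the charge on C4 and the charge on C13, all at the transition state. Set side by side for the new bond, C8-C13 at the chair transition state, 2.23 Å, is shorter than that bond at the boat transition state, 2.28 Å.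

And the O10-C4 distance at the transition state, how does it go with the barrier?

In this pair the lower barrier in electronic energy above the reactant at its lowest located minimum at ωB97M-V/def2-TZVP//B3LYP-D3(BJ)/def2-SVP in the gas phase goes with the shorter O10-C4 distance at the transition state.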